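Look at this step with me: `NCCCCCCNC(=O)c1c(=O)c2ccccc2o[c:7]1[O-:3].Fc1ccc([CH2:8][Br:4])cc1>>NCCCCCCNC(=O)c1c(=O)c2ccccc2o[c:7]1[O:3][CH2:8]c1ccc(F)cc1.[Br-:4]`. What would you think first? The forecaster reasoned that the anionic oxygen O3 would attack the back of C8 while bromide left. How good a nucleophile should that oxygen be? The forecaster judged it a poor one. It reasoned that the charge on O3 would be spread into the ring ketone and the amide carbonyl. The anion would have to give up much of that delocalisation to bond. What should help? The forecaster expected the aryl ring at C8 to stabilise the transition state. The forecaster expected some gain as well from ion-dipole attraction between the partners. The saddle point should lie above the separated partners on the electronic surface. Joining two molecules should cost more again in free energy. From these terms the forecaster inferred a barrier. The forecaster pictured a somewhat late transition state for so stabilised an anion. And the bonds? The C8-Br4 bond should be stretched from its usual value, and the forming O3-C8 bond should be long at the saddle point.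

What happens here is a substitution of halide by an aryloxide. As drawn, O3-C8 forms and C8-Br4 breaks, and the right-hand side carries bromide as the anion.

What does the calculation say? Energies and coordinates come from OrbMol v2 (a neural network potential). The zero is the isolated molecules, in gas-phase free energy (298 K and 1 atm, low modes after Grimme), if nothing else is said.

What is the barrier? The calculation arrives at a barrier that comes to 23.2 kcal/mol. The blind guess of 15.0 kcal/mol for the barrier turned out 8.2 kcal/mol too low. What of the balance between the two sides? Here you get a reaction energy that comes to 21.6 kcal/mol between the separated, relaxed molecules of the two sides. One initial conformer lies behind the barrier.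

Now the bonds. Charges and Wiberg bond orders were taken from GFN2-xTB. Take the bond that breaks, C8-Br4. The reactant has C8-Br4 of length 1.98 Å at the reactant end of the path, and the transition state has C8-Br4 of length 2.78 Å in the transition structure. The guess of 2.42 Å for C8-Br4 came out 0.36 Å too short. The same structure carries C8-Br4 with a bond order of 0.29, beside C7-O3 with a bond order of 1.36.

And the bond that forms? In the product you find an O3-C8 separation of 1.47 Å in the path's last minimum. The saddle point shows O3-C8 with a bond order of 0.45 at the saddle point, with O3-C8 at 1.83 Å at the transition state. The guess of 2.02 Å for O3-C8 came out 0.19 Å too long. The potential imitates ωB97M-V in def2-TZVPD.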